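In `[H]/N=[C:8]([C:4](C)=O)/[CH:3]=[N:7]/N>>C[C:4](=O)[N:7](N)[CH:3]=[C:8]=N`, read the groups as drawn: C4 is the carbonyl carbon of an acetyl group and sits on C8, C8 carries an imine nitrogen with one hydrogen, and its other neighbour, C3, bears one hydrogen and a double bond to N7, which in turn carries an amino group. In this step, as in every member of its class, a carbon-nitrogen bond forms, a carbon-carbon bond breaks, a carbon-carbon single bond becomes a double bond and a carbon-nitrogen double bond becomes a single bond; the members are steps that start from one molecule, all from a public data set and recomputed here. In the steps of one class the same bonds change and the same ones share an atom; the members have at most 10 non-hydrogen atoms.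

Which atoms are these in our molecule? The new carbon-nitrogen bond is C4-N7, between the acetyl carbon and the nitrogen that carries the amino group. The carbon-carbon bond that breaks is C4-C8, the one link of the acetyl group to the chain of the reactant. C8-C3 rises to a double bond, and C3-N7 drops to a single bond. Where do these four bonds meet? At the saddle point the reacting atoms C4, C8, C3 and N7 form a ring of four atoms. And what is new in the product? N7 now bears the acetyl group beside its amino group and C3, and C8 stands between two double bonds, one to C3 and one to its imine nitrogen.

In this class one molecule passes through the saddle point; its barriers here are measured from the minimum at the reactant end of the path, at B3LYP-D3(BJ)/def2-SVP, gas phase, on that level's own geometries and harmonic frequencies. The zero-point energy is the vibrational energy left at absolute zero; the saddle point's share less the starting point's is added to the electronic barrier. This step's barrier is 56.4 kcal/mol in electronic energy and 54.7 kcal/mol with zero-point energy: a correction of -1.7 kcal/mol. Among 281 steps of this class the correction runs from -3.2 kcal/mol to -1.4 kcal/mol in four cases of five, with -2.1 kcal/mol as its median; the step told here lies inside that range. For a further step of the class: its electronic barrier less 2.1 kcal/mol, margin 1.1 kcal/mol: enough in at least four of five counted steps. What the median correction gives here, 54.3 kcal/mol, misses the computed 54.7 kcal/mol by 0.4 kcal/mol: inside the margin.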